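`COC[C:9]1=[CH:1][C@H:5]2O[C@@H:3]1[CH:4]=[CH:2]2`

Start with what the drawing shows. C9 carries a methoxymethyl group, C1 carries a hydrogen, and a double bond joins these two carbons. The bridging oxygen links C3 and C5, each of which holds one hydrogen. C3 is bonded to C9, and C5 is bonded to C1. The other double bond of the bicycle lies between C2 and C4.

The step as drawn is `COC[C:9]1=[CH:1][C@H:5]2O[C@@H:3]1[CH:4]=[CH:2]2>>COC[C:9]#[CH:1].o1[cH:5][cH:2][cH:4][cH:3]1`.

As drawn, from left to right, this step is a retro-Diels-Alder loss of an alkyne from a 7-oxanorbornadiene to a furan.

On the drawing, C5-C1 breaks and C3-C9 breaks, and that frees the alkyne with its methoxymethyl group. What stays behind is furan, a five-membered ring.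

The forecaster reasoned that regaining the furan ring and relieving the bicycle should outweigh the cost of making a triple bond. It expected the step to release energy overall. The forecaster argued that the methoxymethyl group should be an innocent bystander on C9. It judged that the alkyne would get no push from polarization. The forecaster reasoned that stabilised fragments should bring the transition state on early.

Now for the climb itself. Throughout, energies are given in electronic energy at ωB97M-V/def2-TZVP//B3LYP-D3(BJ)/def2-SVP in the gas phase, unless something else is named, and a barrier is counted from the reactant at its lowest located minimum.

The calculation has a barrier in electronic energy above the reactant at its lowest located minimum at ωB97M-V/def2-TZVP//B3LYP-D3(BJ)/def2-SVP in the gas phase that comes to 41.4 kcal/mol.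

On the height of that climb, the blind forecast of 28.0 kcal/mol for the barrier in electronic energy above the reactant at its lowest located minimum at ωB97M-V/def2-TZVP//B3LYP-D3(BJ)/def2-SVP in the gas phase came out 13.4 kcal/mol too low.

Zero-point motion comes next, with a barrier in electronic energy with zero-point energy above the reactant at its lowest located minimum at ωB97M-V/def2-TZVP//B3LYP-D3(BJ)/def2-SVP in the gas phase that comes to 38.6 kcal/mol.

In enthalpy the step has a barrier in enthalpy above the reactant at its lowest located minimum at ωB97M-V/def2-TZVP//B3LYP-D3(BJ)/def2-SVP in the gas phase that comes to 39.2 kcal/mol.

For free energy, the harmonic treatment gives a barrier in free energy (harmonic, 1 atm) above the reactant at its lowest located minimum at ωB97M-V/def2-TZVP//B3LYP-D3(BJ)/def2-SVP in the gas phase that comes to 37.8 kcal/mol.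

With low modes after Grimme, the step shows a barrier in free energy (low modes after Grimme, 1 atm) above the reactant at its lowest located minimum at ωB97M-V/def2-TZVP//B3LYP-D3(BJ)/def2-SVP in the gas phase that comes to 37.8 kcal/mol.

A standard state names the pressure or concentration at which each molecule is counted when a free energy is quoted, and for dissolved molecules it is a fixed concentration.

On the molar standard state, the harmonic treatment gives a barrier in free energy (harmonic, 1 M) above the reactant at its lowest located minimum at ωB97M-V/def2-TZVP//B3LYP-D3(BJ)/def2-SVP in the gas phase that comes to 37.8 kcal/mol.

The low-mode treatment on that same standard state shows a barrier in free energy (low modes after Grimme, 1 M) above the reactant at its lowest located minimum at ωB97M-V/def2-TZVP//B3LYP-D3(BJ)/def2-SVP in the gas phase that comes to 37.8 kcal/mol.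

That leaves where the step leads.

The path closes with an 11.6 kcal/mol reaction energy in electronic energy between the minima at the two ends of the path at ωB97M-V/def2-TZVP//B3LYP-D3(BJ)/def2-SVP in the gas phase.

The calculation also reports an 8.8 kcal/mol reaction energy in electronic energy between the minima at the two ends of the path at B3LYP-D3(BJ)/def2-SVP in the gas phase.

The fragments show a 15.5 kcal/mol reaction energy in electronic energy between the separate, relaxed molecules of the two sides at ωB97M-V/def2-TZVP//B3LYP-D3(BJ)/def2-SVP in the gas phase.

The blind forecast of -9.0 kcal/mol for the reaction energy in electronic energy between the separate, relaxed molecules of the two sides at ωB97M-V/def2-TZVP//B3LYP-D3(BJ)/def2-SVP in the gas phase came out 24.5 kcal/mol too low.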